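How much does the barrier of this tetrazole step depend on the level of theory?

Start with the drawing and read the atoms off it: `FC(F)(F)c1ccc(-[n:5]2[n:4][cH:1][n:7][n:3]2)cc1>>FC(F)(F)c1ccc([N-:5][N+:4]#[CH:1])cc1.[N:7]#[N:3]`. The five-membered ring on the left holds four nitrogens and one carbon. N5 carries the benzene ring, and that benzene ring has a trifluoromethyl group on the carbon opposite N5. The ring neighbours of N5 are N4 and N3. C1 carries the one hydrogen of this ring and stands between N4 and N7, and N7 is bonded to N3. Two bonds must break: C1-N7 and N5-N3. N3 and N7 then leave as dinitrogen, `N#N`. What stays behind is `[CH:1]#[N+:4][N-:5]c1ccc(C(F)(F)F)cc1`, drawn with a triple bond between C1 and N4, a positive charge on N4 and a negative charge on N5.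

As drawn, from left to right, this step is a loss of dinitrogen from a 2-substituted tetrazole to a nitrile imine.

Now to your question. A barrier in a paper is a barrier at some level, so we have to name the level each time. The saddle point and the minima on both sides were optimised at B3LYP-D3(BJ)/def2-SVP, which makes this the geometry's own level. Each other level is a single-point energy on those structures. That leaves three things open. How high is the saddle point at the geometry's own level? What do the other two levels give? How large is each shift, and in which direction?

The setting, unless another is named: electronic energy, B3LYP-D3(BJ)/def2-SVP, the gas phase, with a barrier measured from the reactant at its lowest located minimum.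

For the step as drawn, the calculation gives a barrier that comes to 39.3 kcal/mol above the reactant at its lowest located minimum, in electronic energy at B3LYP-D3(BJ)/def2-SVP in the gas phase. The next single point yields a barrier that comes to 39.2 kcal/mol above the reactant at its lowest located minimum, in electronic energy at B3LYP/6-31G(d)//B3LYP-D3(BJ)/def2-SVP in the gas phase. With the remaining level, the calculation arrives at a barrier that comes to 46.4 kcal/mol above the reactant at its lowest located minimum, in electronic energy at ωB97X-D/6-311+G(d,p)//B3LYP-D3(BJ)/def2-SVP in the gas phase.

Now the other end of the path: what separates the tetrazole from dinitrogen and its partner on the right?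

The step as drawn carries a reaction energy that comes to 20.2 kcal/mol between the separate, relaxed molecules of the two sides, in electronic energy at B3LYP-D3(BJ)/def2-SVP in the gas phase. In the same order of levels comes a reaction energy that comes to 19.1 kcal/mol between the separate, relaxed molecules of the two sides, in electronic energy at B3LYP/6-31G(d)//B3LYP-D3(BJ)/def2-SVP in the gas phase. Closing the series is a reaction energy that comes to 22.0 kcal/mol between the separate, relaxed molecules of the two sides, in electronic energy at ωB97X-D/6-311+G(d,p)//B3LYP-D3(BJ)/def2-SVP in the gas phase.

That brings us back to the barriers, and to the shifts against the geometry's own level, taken in the same order.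

Going from B3LYP-D3(BJ)/def2-SVP to B3LYP/6-31G(d)//B3LYP-D3(BJ)/def2-SVP, in electronic energy in the gas phase, moves the barrier, counted from the reactant at its lowest located minimum, by 0.1 kcal/mol: the two values count as about the same. Going from B3LYP-D3(BJ)/def2-SVP to ωB97X-D/6-311+G(d,p)//B3LYP-D3(BJ)/def2-SVP, in electronic energy in the gas phase, raises the barrier, counted from the reactant at its lowest located minimum, by 7.1 kcal/mol.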